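`C[C@:6](C(F)(F)C(F)(F)F)([CH2:7][CH:2]=[CH2:3])[CH:5]=[CH2:8]`

The ring in which the bonds change has six atoms, running C3, C2, C7, C6, C5, C8 and back to C3, and at the transition state it is a chair. All six are carbons. The starting material is `C[C@:6](C(F)(F)C(F)(F)F)([CH2:7][CH:2]=[CH2:3])[CH:5]=[CH2:8]`, a diene whose two alkenes are separated by C6 and C7. The hub is C6, a quaternary stereocentre carrying four different groups: a methyl group, a pentafluoroethyl group, a vinyl group made of C5 and C8, and an allyl group made of C7, C2 and C3. The two alkene ends, C3 and C8, are both methylene ends, and neither bears a substituent. C7 is a methylene as well. The methyl and pentafluoroethyl groups stand outside the ring, both attached to C6, with C5 and C7 as its ring neighbours.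

In this one step, C3-C8 forms between the two methylene ends and C7-C6 breaks, which detaches the allyl arm from the hub. C2-C7 rises to a double bond and C6-C5 rises to a double bond, while C3-C2 drops to a single bond and C5-C8 drops to a single bond.

The product is `C/[C:6](C(F)(F)C(F)(F)F)=[CH:5]\[CH2:8][CH2:3][CH:2]=[CH2:7]`. Its chain runs from C6 through C5, C8, C3 and C2 to C7. C6 is now an alkene carbon, and it keeps the methyl group and the pentafluoroethyl group, whose five fluorines are carried across untouched. The stereocentre is gone, and a stereodefined double bond stands in its place: as drawn, the methyl group and C8 sit on the same side of the double bond at C6, with the pentafluoroethyl group across from C8. C5 carries one hydrogen. C8 and C3 are now neighbouring methylenes in the chain, which ends in a terminal alkene with C7 as its methylene end.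

As drawn, this reaction is a Cope rearrangement; a card of that class is counted over 32 such reactions that we have computed ourselves, each with a path that joins its two ends; all of them are computed here along the path that passes through a chair-shaped saddle point and forms the new stereogenic double bond in the (E) form, start from a 3,3-disubstituted 1,5-diene, and vary in the second group on the saturated carbon that bears a methyl group. A barrier counts from the minimum at the reactant end of the path; all energies are electronic, at ωB97M-V/def2-TZVP//B3LYP-D3(BJ)/def2-SVP in the gas phase. The card's median barrier is 35.0 kcal/mol, and eight of ten of its barriers lie between 33.5 kcal/mol and 37.9 kcal/mol. Tried on its own members, each left out in turn, the median of the others misses the calculated barrier by 1.7 kcal/mol on the mean; 59% of these estimates lie within two kcal/mol. The card's estimate for this reaction, made without it, comes to 35.2 kcal/mol. Calculated, the barrier is 34.7 kcal/mol. Among the card's barriers this one lies inside the span that holds eight of ten. The estimate came out 0.5 kcal/mol too high, a miss smaller than the card's mean error of 1.7 kcal/mol. At the saddle point, C3-C8: between 2.13 Å and 2.23 Å in eight of ten of the card's reactions, 2.19 Å by the card's estimate, 2.16 Å in the calculation; C7-C6: between 2.11 Å and 2.17 Å in eight of ten of the card's reactions, 2.13 Å by the card's estimate, 2.14 Å in the calculation. The saddle point is central, judged by how far the bond changes have come.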